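Look first at what sits on the reacting atoms in `C[N+:6](=[CH2:4])[N-:3]C(=O)C(F)(F)F.C/[CH:2]=[CH:7]\[N+](=O)[O-]>>C[N:6]1[CH2:4][C@@H:2](C)[C@@H:7]([N+](=O)[O-])[N:3]1C(=O)C(F)(F)F`. In the first partner, N6 carries a methyl group and is double-bonded to the methylene end C4, while N3 carries the trifluoroacetyl group. In the second partner, C7 carries the nitro group and C2 carries a methyl group. C4-C2 and N3-C7 are the new bonds. C4-N6 and C2-C7 each drop to a single bond. The product holds a five-membered ring with two neighbouring nitrogens.

As drawn, from left to right, this step is a 1,3-dipolar cycloaddition of an azomethine imine to an alkene.

What should you expect from these structures alone? The forecaster reasoned that both partners were electron-poor. It expected an imperfect orbital match to push the barrier up. And the energy of the whole step? The forecaster reasoned that two new single bonds in place of two pi bonds would make the step strongly downhill. It expected the lost stabilisation of the dipole by the trifluoroacetyl group to trim that gain. It expected the lost conjugation between the nitro group and the alkene to trim the gain as well.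

Now, how high is the saddle point? We need a convention first: unless something else is named, an energy here is an electronic energy at ωB97M-V/def2-TZVP on geometries from B3LYP-D3(BJ)/def2-SVP in the gas phase and a barrier is counted from the separated molecules. The calculation gives a barrier of 12.1 kcal/mol above the separated molecules, in electronic energy at ωB97M-V/def2-TZVP//B3LYP-D3(BJ)/def2-SVP in the gas phase. The blind forecast of 14.0 kcal/mol for the barrier in electronic energy above the separated molecules at ωB97M-V/def2-TZVP//B3LYP-D3(BJ)/def2-SVP in the gas phase proved 1.9 kcal/mol too high, which counts as a hit.

Is that the only number you could quote? Walk up the ladder of energies with me. The next rung carries a barrier of 13.8 kcal/mol above the separated molecules, in electronic energy with zero-point energy at ωB97M-V/def2-TZVP//B3LYP-D3(BJ)/def2-SVP in the gas phase. What is the enthalpy of activation? It is the heat taken up at constant pressure on the way to the saddle point. For this step you find a barrier of 13.2 kcal/mol above the separated molecules, in enthalpy at ωB97M-V/def2-TZVP//B3LYP-D3(BJ)/def2-SVP in the gas phase. The following rung holds a barrier of 28.6 kcal/mol above the separated molecules, in free energy (harmonic, 1 atm) at ωB97M-V/def2-TZVP//B3LYP-D3(BJ)/def2-SVP in the gas phase. Treating the low modes differently brings you to a barrier of 28.5 kcal/mol above the separated molecules, in free energy (low modes after Grimme, 1 atm) at ωB97M-V/def2-TZVP//B3LYP-D3(BJ)/def2-SVP in the gas phase. Changing the standard state leaves you with a barrier of 26.6 kcal/mol above the separated molecules, in free energy (low modes after Grimme, 1 M) at ωB97M-V/def2-TZVP//B3LYP-D3(BJ)/def2-SVP in the gas phase.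

So far, every count has begun at the separated molecules. What if you begin at the complex of the two partners? Then you meet a barrier of 23.4 kcal/mol above the complex of the two partners, in electronic energy at ωB97M-V/def2-TZVP//B3LYP-D3(BJ)/def2-SVP in the gas phase. From that same starting point, the treatment of low modes yields a barrier of 25.0 kcal/mol above the complex of the two partners, in free energy (low modes after Grimme, 1 atm) at ωB97M-V/def2-TZVP//B3LYP-D3(BJ)/def2-SVP in the gas phase. How far apart do the two zeros lie? Counted from the complex of the two partners the barrier in electronic energy at B3LYP-D3(BJ)/def2-SVP in the gas phase is 15.8 kcal/mol higher than counted from the separated molecules. One caution: in a basis of this size each partner borrows the other's basis functions once the two are close, which lowers the complex and the transition state by a few kcal/mol against the separated molecules (basis-set superposition).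

Where does the step lead? The path ends with a -31.6 kcal/mol reaction energy between the minima at the two ends of the path, in electronic energy at ωB97M-V/def2-TZVP//B3LYP-D3(BJ)/def2-SVP in the gas phase. The geometry level reports a -26.1 kcal/mol reaction energy between the minima at the two ends of the path, in electronic energy at B3LYP-D3(BJ)/def2-SVP in the gas phase. The calculation also has a -46.9 kcal/mol reaction energy between the separate, relaxed molecules of the two sides, in electronic energy at ωB97M-V/def2-TZVP//B3LYP-D3(BJ)/def2-SVP in the gas phase. The blind forecast of -30.0 kcal/mol for the reaction energy in electronic energy between the separate, relaxed molecules of the two sides at ωB97M-V/def2-TZVP//B3LYP-D3(BJ)/def2-SVP in the gas phase proved 16.9 kcal/mol too high.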